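Student: This bromofuran and nitroethene can join in four ways; how do I tell the four paths apart, and how high is each barrier?

Begin with the bonds. In `Br[c:6]1[cH:4][cH:7]o[cH:1]1` the ring carbons next to oxygen are C1 and C7; C1 is joined to C6, the carbon that bears bromine, and C7 is joined to C4. In `O=[N+]([O-])[CH:8]=[CH2:5]` C8 bears the nitro group and C5 is the methylene end. On the two meta paths C7-C5 forms and C1-C8 forms. On the two para paths C7-C8 forms and C1-C5 forms. On every path C7-C4, C6-C1 and the alkene bond between C5 and C8 each drop to a single bond, while C4-C6 rises to a double bond. The reacting atoms form a ring of six atoms at each transition state. Each pairing of ends comes in an exo and an endo form, which gives four products; the exo meta one is `O=[N+]([O-])[C@@H]1C[C@H]2C=C(Br)[C@@H]1O2` and the endo para one is `O=[N+]([O-])[C@H]1C[C@@H]2O[C@H]1C=C2Br`.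

Three questions are open. How far have the new bonds come at each saddle point? Do the two new bonds advance evenly? How high is each barrier?

A word on terms: bond orders are Wiberg bond orders in the IAO basis and charges are IAO charges, at B3LYP-D3(BJ)/def2-SVP. On position along the path, the transition state is central in all four paths. For the exo meta path, the two forming bonds have made 44% of their change in bond order on average at the transition state of the exo meta path. For the endo para path, the two forming bonds have made 42% of their change in bond order on average at the transition state of the endo para path.

Which of the two new bonds has come further? On the para side, C1-C5 is further along than C7-C8 at the transition state of the exo para path, and C1-C5 is further along than C7-C8 at the transition state of the endo para path. For endo meta, C7-C5 is further along than C1-C8 at the transition state of the endo meta path. The evenness of the two bonds can be put on one scale: in rising order of the synchronicity at the transition state: the endo para path, 0.67, and the endo meta path, 0.71, and the exo para path, 0.71, about the same; the exo meta path, 0.82.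

How is charge spread over the alkene carbons? The endo para saddle point shows a charge of -0.26 e on C5 at the transition state of the endo para path and a charge of -0.16 e on C8. The exo meta one shows a charge of -0.28 e on C5 at the transition state of the exo meta path and a charge of -0.14 e on C8.

Now the heights. As a convention, energies are given in electronic energy at ωB97M-V/def2-TZVP//B3LYP-D3(BJ)/def2-SVP in the gas phase, unless something else is named, and a barrier is counted from the separated molecules. The exo meta path has a 16.7 kcal/mol barrier in electronic energy above the separated molecules at ωB97M-V/def2-TZVP//B3LYP-D3(BJ)/def2-SVP in the gas phase on the exo meta path. Set beside its exo partner, the barrier in electronic energy above the separated molecules at ωB97M-V/def2-TZVP//B3LYP-D3(BJ)/def2-SVP in the gas phase on the exo meta path, 16.7 kcal/mol, and that on the exo para path, 15.9 kcal/mol, are about the same. Crossing from exo to endo, the barrier in electronic energy above the separated molecules at ωB97M-V/def2-TZVP//B3LYP-D3(BJ)/def2-SVP in the gas phase on the exo para path, 15.9 kcal/mol, and that on the endo meta path, 15.6 kcal/mol, are about the same. Within the endo pair, the barrier in electronic energy above the separated molecules at ωB97M-V/def2-TZVP//B3LYP-D3(BJ)/def2-SVP in the gas phase on the endo para path, 14.2 kcal/mol, is lower than that on the endo meta path, 15.6 kcal/mol. Over all four, the lowest barrier in electronic energy above the separated molecules at ωB97M-V/def2-TZVP//B3LYP-D3(BJ)/def2-SVP in the gas phase in the series is 14.2 kcal/mol, on the endo para path.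

What of the products? The four reaction energies come out as follows, in rising order of the reaction energy in electronic energy between the separate, relaxed molecules of the two sides at ωB97M-V/def2-TZVP//B3LYP-D3(BJ)/def2-SVP in the gas phase: the endo para path, -19.2 kcal/mol, and the exo para path, -18.7 kcal/mol, and the endo meta path, -18.3 kcal/mol, and the exo meta path, -18.3 kcal/mol, about the same.

For the verdict, the endo para path is favoured over the endo meta path, of the paths computed. As for the gap between those two, going from the endo meta path to the endo para path lowers the barrier in electronic energy above the separated molecules at ωB97M-V/def2-TZVP//B3LYP-D3(BJ)/def2-SVP in the gas phase by 1.4 kcal/mol, from 15.6 kcal/mol to 14.2 kcal/mol.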